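How high is the barrier when one ring swings past another through the plane? Start with the drawing, and read it atom by atom.

Here is case A, `[c:3]1([c:6]([OH:8])cc(Cl)c[cH:4]1)-[c:10]1[cH:1]cc(CCC(O)=O)[n:2]1-[c:7]1c(cc(C(=O)N)cc1)C`. Its centre is a pyrrole ring, and C10 of that ring is bonded to C3 of a phenol ring that also carries a chlorine atom. A propanoic acid chain sits on the pyrrole carbon on the far side of N2, and N2 is bonded to C7 of a benzene ring with a methyl group and a carboxamide group.

Now take case B, `O(C)c1cccc2c[cH:15][c:16]([c:14](c12)[OH:13])-[c:12]1[cH:11]cc2c([c:17]1O)c(ccc2)OC`. Here two naphthalene units are joined through C16-C12, and each unit carries a methoxy group.

Each shows a biaryl-type turn through the plane. What is alike at the moving part? Each moving bond joins two aromatic carbons, and a hydroxy group sits on a flank of each. The energies and geometries were taken from a neural network potential named OrbMol v2. What differs there? Read the four neighbours in each drawing. Of the four atoms beside the axis of case A, C6 bears a hydroxy group, C4 bears a hydrogen, N2 bears an aryl ring and C1 bears a hydrogen. Of the four atoms beside the axis of case B, C15 bears a hydrogen, C14 bears a hydroxy group, C11 bears a hydrogen and C17 bears a hydroxy group. The molecules differ in more than the groups beside the axis. Case A has a pyrrole ring on one side of its axis, whereas case B has a naphthalene unit on both sides.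

Which atoms meet on the way through? Going through the plane brings N2 of case A past C4 and C1 past C6. Going through the plane brings C14 of case B past C11 and C15 past C17.

What does the turn look like in case A? At the top of the barrier the twist of one ring against the other of case A comes to 10°; it is about 45° in the starting form and about 55° in the final form. Keep in mind that C7 belongs to the ring on N2, and that H4 is bonded to C4. On the edge where N2 of case A faces C4, the closest contact at the top of the barrier is C7···H4 at 2.26 Å. On the other edge, H1 sits on C1 and O8 sits on C6. Where C1 of case A passes C6, the nearest approach is H1···O8 at 2.17 Å. C10-C3 of case A is 1.47 Å in the starting form, 1.48 Å at the top of the barrier and 1.47 Å in the final form. At the top of the barrier the angle C1-C10-C3 of case A comes to 129°; it is 130° in the starting form and 130° in the final form.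

And in case B? In the starting form the twist about C16-C12 of case B is about 55°, at the top of the barrier 0°, in the final form about 60°. Here O13 is the oxygen on C14, and H11 sits on C11. At the top of the barrier, where C14 of case B meets C11, O13···H11 is down to 1.91 Å.

The potential was fitted to ωB97M-V in def2-TZVPD. Now return to your opening question and take the energies in turn.

The zero is the starting minimum, with gas-phase electronic energy. You climb a 4.4 kcal/mol barrier for case A. A single starting conformer stands behind each barrier. The end of case A lies 2.7 kcal/mol above the start. You also find a return barrier of case A of 1.7 kcal/mol. Moving to the second drawing, you reach a saddle point 11.0 kcal/mol above the start for case B. End minus start of case B is 0.0 kcal/mol, too little to call one the lower. A single saddle point was located for each molecule, and others may exist. Which of the two crosses the lower barrier? Case A passes over a barrier 6.6 kcal/mol lower than that of case B.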